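The groups next to the metal come first, on a ruthenium hydride lying beside a benzyl quinolinone aldehyde: `O=c1c([CH:3]=[O:4])cc2ccccc2n1Cc1ccccc1.[RuH:5]<-1<-2<-3<-4<-56(<-[c]7([cH]5[c]1(C)[cH]2[c]4([cH]73)C)C)<-[NH:6](C)CC[O]6>>O=c1c([CH2:3][OH:4])cc2ccccc2n1Cc1ccccc1.[Ru:5]<-1<-2<-3<-4<-56([N:6](C)CC[O]6)<-[cH]6[c]1([cH]5[c]4(C)[cH]3[c]26C)C`. A neural network potential named OrbMol v2 gave energies and coordinates. In the starting complex Ru5 carries mesitylene and an amino alkoxide. The alkoxide oxygen and N6 are tied together by an ethylene bridge, and the chelate ring closes through Ru5. N6 also carries a methyl group and H6, while Ru5 carries H5 directly.

The drawing shows a transfer of two hydrogens, one from ruthenium and one from nitrogen, to a carbonyl group. On the other partner the aldehyde group sits on the quinolinone ring: C3 bears its own hydrogen and is doubly bonded to O4, and a benzyl group sits on the ring nitrogen. By the drawing, C3-H5 and O4-H6 form, and Ru5-H5 and N6-H6 break. After the step, C3-O4 is a primary alcohol group on the same ring, and Ru5 keeps mesitylene and the chelate, with N6 still bonded to it and both H5 and H6 gone.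

The drawing leaves a few things open. Do the partners stay together from start to end? Which group of the aldehyde partner sits against the ring ligand? Do the hydride and the proton travel together, and is there a stop between them?

Now the shape at the three points. The two molecules lie together as a single complex at the start and at the end. In the arrangement computed, the aromatic ring on C3 faces the ring ligand of Ru5. No bond lengths are given for the start and the end, as too few were checked.

Next the transition state, with the hydride first. Ru5-H5 is 1.73 Å at the saddle point, and C3-H5 is 1.47 Å in the transition state. Then the proton. N6-H6 reads 1.04 Å in the transition structure, while O4-H6 is 1.69 Å at the transition state. Two bonds that stay in place come after that. O4-C3 is 1.26 Å in the transition state, and Ru5-N6 stands at 2.16 Å at the saddle. Then the angles at the moving hydrogens. The angle Ru5-H5-C3 measures 154° at the transition state, and at the saddle point the angle N6-H6-O4 comes to 162°. The saddle point belongs to the move of the hydride, with the proton still on nitrogen. The path runs through to the alcohol, and it is less sure that no ion pair, with the hydride alone moved, lies on the way behind a saddle point of its own.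

Last come the energies. OrbMol v2 imitates ωB97M-V/def2-TZVPD, and a small network taught at that level on like steps corrected the electronic energies. Electronic energies contain no zero-point energy, while a hydrogen moves in this step. Barriers count from the first minimum, as gas-phase electronic energy. The path crosses a saddle point 8.9 kcal/mol above the start. Only one starting conformer and arrangement of the partners was followed. Counted from the start, the final form is 4.8 kcal/mol lower. That leaves 13.7 kcal/mol for the reverse step.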